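Bonds to make and break in `N#CCC[CH2:4][c:3]1[n:9][o:8][c:5](=O)[o:1]1>>N#CCC[CH2:4][N:9]=[C:3]=[O:1].O=[C:5]=[O:8]`: C4-N9 is the one to make, and C4-C3, N9-O8 and C5-O1 are the ones to break.

As drawn, from left to right, this step is a loss of carbon dioxide from a dioxazolone to an isocyanate (the Lossen type).

On the left stands one molecule, built on a five-membered ring of two carbons, two oxygens and one nitrogen. The ring runs C3, N9, O8, C5, O1 and back to C3. C5 carries a carbonyl oxygen outside the ring, and C3 carries the side chain. That chain starts at C4, a methylene carbon, continues through two further methylene groups and ends in a cyano group.

On the right stand two molecules. One is the isocyanate, where C4 is bonded to N9 and C3 sits between N9 and O1. C4 passes from C3 to N9 and takes the whole chain with it, cyano group included. C3-O1 rises to a double bond. The other molecule is carbon dioxide, with C5 between O8 and the old carbonyl oxygen, and O8-C5 rises to a double bond. Of the ring atoms, C3, N9 and O1 end up in the isocyanate, C5 and O8 in carbon dioxide.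

All energies are electronic energies in the gas phase; reaction energies are differences between the separate, relaxed molecules of the two sides; the geometries come from B3LYP-D3(BJ)/def2-SVP and stay the same at both levels. For this step the calculation gives a reaction energy of -39.5 kcal/mol at B3LYP-D3(BJ)/def2-SVP and of -43.8 kcal/mol at B3LYP-D3(BJ)/def2-TZVP: a shift of -4.3 kcal/mol. Over 256 counted steps of this class, the shift has its median at -3.9 kcal/mol; -4.5 kcal/mol to -3.5 kcal/mol holds eight of ten; among those counted, this step lies inside that span. With a further step of this class in hand, the class's rule gives that step's reaction energy at B3LYP-D3(BJ)/def2-TZVP as the one at B3LYP-D3(BJ)/def2-SVP less 3.9 kcal/mol, usually to within 0.6 kcal/mol, that span's farthest reach from its median; what the margin covers is the shift's spread among the counted steps, not the error of either level. Worked on this step, -39.5 kcal/mol less 3.9 kcal/mol makes -43.4 kcal/mol, where B3LYP-D3(BJ)/def2-TZVP gives -43.8 kcal/mol, 0.4 kcal/mol away, inside the margin.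

How often such an estimate holds was counted on some computed cases of the class; for further cases it may hold less often.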